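`N#CC[C:2](CC#N)=[O+:8][O-:7].C[NH:1]CCC#N`

Bonds first: C2-N1 has to form, O7-H1 has to form and N1-H1 has to break, all in `N#CC[C:2](CC#N)=[O+:8][O-:7].C[NH:1]CCC#N>>C[N:1](CCC#N)[C:2](CC#N)(CC#N)[O:8][OH:7]`. C2-O8 drops to a single bond. As drawn, from left to right, this step is an addition of an N-H bond across a carbonyl oxide. Partner A is `N#CC[C:2](CC#N)=[O+:8][O-:7]`, which bears C2, O7 and O8, and partner B is `C[NH:1]CCC#N`, which bears N1 and H1.

What sits around the reacting atoms? C2 lies between two methylene groups, each carrying a cyano group. O8 bears the formal plus charge and O7 the formal minus charge. N1 carries a methyl group, a two-carbon chain ending in a cyano group, and H1. In the product, C2 bears N1, O8 and both cyano-bearing arms, and the former H1 is bonded to O7.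

Open questions for later me. Does H1 cross to O7 in the same event that joins N1 to C2, or is there a minimum in between? How far has each bond come at the saddle point? Which partner gives up electrons, and what does the bending cost?

The optimised saddle point has a single imaginary frequency of 168i cm-1, and its geometry gives 2.08 Å for C2-N1 and 1.73 Å for O7-H1 and 1.06 Å for N1-H1 at the transition state. For scale, the path starts with an N1-H1 distance of 1.02 Å at the reactant end of the path and ends with a C2-N1 distance of 1.45 Å at the product end of the path and an O7-H1 distance of 0.98 Å. The path runs in two stages through a single transition state, with no minimum between them. The motion at the saddle point is carried by two bonds: C2-N1 makes up 58% of the stretching of the three forming and breaking bonds in the imaginary mode, and O7-H1 makes up 41% of the stretching of the three forming and breaking bonds in the imaginary mode.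

Now the progress of each bond. The bond orders are of Wiberg's kind, in the IAO basis and the charges are IAO charges, at B3LYP-D3(BJ)/def2-SVP. In bond order, the bond order of O7-H1 at the transition state, 0.15, is smaller than that of C2-N1, 0.38. The old double bond shows a bond order of 1.34 for C2-O8 at the transition state. C2-N1 has covered 36% of the way to its product bond order, O7-H1 has covered 14% of the way to its product bond order, and N1-H1 has covered 14% of the way to its product bond order. What about the hydrogen's two bonds? Along the path O7-H1 and N1-H1 change together. Placing the saddle point on the path: on average the three forming and breaking bonds stand at 22% of their change in bond order at the transition state, and this is an early transition state.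

Which way does the charge go? Partner B has given up 0.25 e of charge at the transition state, and partner A has taken up 0.25 e of charge at the transition state. On N1 the calculation has -0.42 e on N1 at the reactant end of the path and -0.28 e on N1 at the transition state.

Time for energies. Energies are given in enthalpy at ωB97M-V/def2-TZVP//B3LYP-D3(BJ)/def2-SVP in the gas phase and a barrier is counted from the separated molecules, unless something else is named. For the bending cost, the electronic distortion energy of partner B at B3LYP-D3(BJ)/def2-SVP in the gas phase, 4.7 kcal/mol, is smaller than that of partner A, 18.2 kcal/mol. Next comes an electronic interaction energy of -35.2 kcal/mol between the two distorted partners at the transition state at B3LYP-D3(BJ)/def2-SVP in the gas phase.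

How high is the barrier? The calculation gives a barrier of -7.1 kcal/mol at ωB97M-V/def2-TZVP//B3LYP-D3(BJ)/def2-SVP in the gas phase, in enthalpy, above the separated molecules. Beside it stands a barrier of 4.2 kcal/mol at ωB97M-V/def2-TZVP//B3LYP-D3(BJ)/def2-SVP in the gas phase, in enthalpy, above the complex of the two partners. The minus sign means that the saddle point lies below the separated molecules, which first bind to a complex 11.3 kcal/mol below them.

Where does the step end? The product side comes out with a reaction energy of -49.7 kcal/mol at ωB97M-V/def2-TZVP//B3LYP-D3(BJ)/def2-SVP in the gas phase, in enthalpy, between the separate, relaxed molecules of the two sides.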